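`Cl[c:7]1o[cH:5][cH:3][cH:8]1.F[B-](F)(F)/[O+]=C/[CH:6]=[CH:9]/C(F)(F)F`

Two new bonds have to be made, C7-C6 and C5-C9. Within the drawn structures C7-C8 drops to a single bond, C3-C5 drops to a single bond, C6-C9 drops to a single bond, and C8-C3 rises to a double bond. No bond is broken outright.

Who brings which atom? In the labelled structures partner A is `Cl[c:7]1[cH:8][cH:3][cH:5]o1`, which bears C3, C5, C7 and C8, and partner B is `F[B-](F)(F)/[O+]=C/[CH:6]=[CH:9]/C(F)(F)F`, which bears C6 and C9. C7 carries the chlorine and, like C5, is bonded to the ring oxygen. C9 carries the trifluoromethyl group, and C6 is attached to the carbon whose oxygen holds the trifluoroborane unit. The two ends of each partner are therefore differently substituted.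

What does the saddle point look like? The reacting atoms form a ring of six atoms, in the exo arrangement, with the aldehyde carbonyl group s-trans to the C6-C9 double bond and with boron anti. In the optimised structure C7-C6 at the transition state, 2.74 Å, is longer than C5-C9, 1.89 Å.

How far has each new bond come? For this question by bond order is meant the Wiberg bond order in the IAO basis, by charge the IAO charge, at B3LYP-D3(BJ)/def2-SVP. On that scale C5-C9 has covered 58% of the way to its product bond order at the transition state, while C7-C6 has covered 12% of the way to its product bond order. As for the sequence, C5-C9 is further along than C7-C6 at the transition state.

Which motion carries the system over the top? The vibrational analysis returns a single imaginary frequency of 307i cm-1, and of the stretching of the two forming bonds in the imaginary mode, C5-C9 makes up 92%.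

Which partner gives electrons to the other? According to the charges, partner A has given up 0.42 e of charge at the transition state.

Where between the two ends of the path does this point lie? By the computed bond orders, the saddle point is early.

How high is the climb? For the energies, what follows is electronic energy at PBE0-D3(BJ)/def2-TZVP on geometries from B3LYP-D3(BJ)/def2-SVP in the gas phase wherever nothing else is named, with each barrier counted from the complex of the two partners. The calculation finds a barrier of 7.6 kcal/mol in electronic energy above the complex of the two partners at PBE0-D3(BJ)/def2-TZVP//B3LYP-D3(BJ)/def2-SVP in the gas phase.

Where does the step end? The adduct is reached with a -9.7 kcal/mol reaction energy in electronic energy between the minima at the two ends of the path at PBE0-D3(BJ)/def2-TZVP//B3LYP-D3(BJ)/def2-SVP in the gas phase.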